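In the step `C/[N:3]=[C:6](\O)[N:1](N)[C:4](C)=O>>C[N:3]([C:4](C)=O)/[C:6](O)=[N:1]/N`, which bonds change between which atoms, how is the barrier corrected, and what margin does a further step of its class call for?

The ring of atoms in which the bonds change is a ring of four at the saddle point: N1, C6, N3 and C4. What changes in this step is this: a carbon-nitrogen bond forms, a carbon-nitrogen bond breaks, a carbon-nitrogen single bond becomes a double bond and a carbon-nitrogen double bond becomes a single bond; the class of this step holds steps that start from one molecule, taken from a public data set and computed anew, that share one pattern of such changes with it. The class takes in which changing bonds share an atom and leaves out all else in a structure; in size the members go up to 9 non-hydrogen atoms.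

The reactant is an open chain built around C6, a carbon that bears a hydroxyl group and has two nitrogen neighbours. C6 is double-bonded to N3, and N3 carries a methyl group. C6 is single-bonded to N1, and N1 carries two further groups: an amino group and an acetyl group, attached through its carbonyl carbon C4. C4 bears a methyl group and a doubly bonded oxygen. Of the non-hydrogen atoms, N1 has three neighbours and N3 has two. The bond N1-C4 breaks and the bond C4-N3 forms, so the acetyl carbon is bonded to the other nitrogen of the same molecule. In the same step N1-C6 rises to a double bond and C6-N3 drops to a single bond. New in the product are the bond between C4 and N3 and the double bond between C6 and N1: N3 now bears the methyl group, the acetyl group and C6, and N1 bears the amino group and C6.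

B3LYP-D3(BJ)/def2-SVP for energies, geometries and harmonic frequencies alike, an ideal gas at 298.15 K and 1 atm; in this class one molecule passes through the saddle point, and barriers count from the minimum at the reactant end of the path. A Gibbs free energy of activation adds to the electronic barrier the changes in zero-point energy, thermal enthalpy and, times minus the temperature, entropy. This step's barrier goes from 37.4 kcal/mol in electronic energy to 37.2 kcal/mol in free energy: by -0.2 kcal/mol. 76 steps of the class are counted: their median correction is -1.8 kcal/mol, and four of five run from -3.2 kcal/mol to -0.7 kcal/mol; this step's correction lies over that range. For a further step of the class: its electronic barrier less 1.8 kcal/mol, margin 1.4 kcal/mol: enough in at least four of five counted steps. For this step the median correction gives 35.6 kcal/mol, the computed barrier 37.2 kcal/mol: a gap of 1.6 kcal/mol, outside the margin.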